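Start with the groups that sit on the reacting atoms of this reaction: `COC(=O)[C:3]1(C(=O)OC)[CH2:1][N:5]1c1ccccc1>>COC(=O)[C-:3](C(=O)OC)[N+:5](c1ccccc1)=[CH2:1]`. What do you see on the left? C3 carries two methyl ester groups, N5 carries a phenyl group, and C1 is a methylene carbon with its two hydrogens. The step drawn here, read from left to right, is a ring opening of an aziridine to an azomethine ylide. So what does the reactant look like, atom by atom? Its core is a three-membered ring of two carbons and one nitrogen. Within that ring, C3 is joined to C1 and to N5, and C1 is joined to N5. C3 has four neighbours: C1, N5 and the carbonyl carbons of the two ester groups, and it bears no hydrogen. N5 has three neighbours: C3, C1 and one carbon of the phenyl group. No atom of the reactant carries a formal charge.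

Which bond has to go? Read the two sides against each other and you find that C3-C1 breaks, and the ring is open. Does any new pair of atoms become bonded? No: one molecule goes in, one molecule comes out, with the same atoms on both sides. On the far side of the ring, N5-C1 rises to a double bond. What stays as it was? The phenyl group stays on N5, the two ester groups stay on C3, C1 keeps both hydrogens, and the ring's third bond, between the ester-bearing carbon and the nitrogen, is drawn single on both sides. What is new in the product? It has a methylene end doubly bonded to N5, N5 now bears a formal positive charge, and C3 now bears a formal negative charge, on neighbouring atoms of a neutral molecule.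

The geometries come from B3LYP-D3(BJ)/def2-SVP; the barriers, electronic energies in the gas phase, count from the reactant at its lowest located minimum. The barrier of this step: 28.1 kcal/mol at B3LYP-D3(BJ)/def2-SVP; 34.3 kcal/mol at ωB97M-V/def2-TZVP; the move, +6.2 kcal/mol. Eight of ten of the 57 steps of its class computed alike show a move between +7.3 kcal/mol and +8.3 kcal/mol, with a median of +8.1 kcal/mol: this step lies under the lower end of that span. Add the class's median to a barrier at B3LYP-D3(BJ)/def2-SVP: in eight of ten or more of these steps the sum lay within 0.8 kcal/mol of the barrier at ωB97M-V/def2-TZVP; on a next step of the class allow for as much. Held against this step: the sum, 36.2 kcal/mol, lies 1.9 kcal/mol from the barrier at ωB97M-V/def2-TZVP, 34.3 kcal/mol: outside the allowance.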